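`CC(=O)[CH:7]=[N+:2]=[N-:1].COC[CH:6]=[CH2:9]`

Student: How high is the barrier of this cycloaddition, and how does the number depend on the level that is named with it?

Tutor: Begin with the ring in which the bonds change. At the saddle point the reacting atoms N1, N2, C7, C6 and C9 form a ring of five atoms, with the acetyl carbonyl group turned s-trans to the C7-N2 bond. Three of them come from the diazo ketone `CC(=O)[CH:7]=[N+:2]=[N-:1]`, where C7 carries the acetyl group and N1 is the terminal nitrogen with the negative formal charge. The other two come from the alkene `COC[CH:6]=[CH2:9]`, where C6 carries the methoxymethyl group and C9 is the methylene end. Two new bonds close the ring: C7-C6 forms, and N1-C9 forms. C6-C9 drops to a single bond, and so does C7-N2. The product is `COC[C@@H:6]1[C@H:7](C(C)=O)[N:2]=[N:1][CH2:9]1`, a five-membered ring with the acetyl and methoxymethyl groups on neighbouring carbons.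

The saddle point and the minima on both sides were optimised at B3LYP-D3(BJ)/def2-SVP; every other level is a single point on those geometries. What does each level give for the barrier? What does each give for the reaction energy? By how much does each barrier differ from that of the geometry's own level?

One convention before any number: energies are given in electronic energy at B3LYP-D3(BJ)/def2-SVP in the gas phase, unless something else is named, and a barrier is counted from the separated molecules. For the barriers, the barrier in electronic energy above the separated molecules in the gas phase, always with the saddle point and the minima on both sides as optimised at B3LYP-D3(BJ)/def2-SVP, comes to 11.1 kcal/mol at B3LYP-D3(BJ)/def2-SVP, 17.6 kcal/mol at M06-2X/def2-TZVP, 16.2 kcal/mol at ωB97M-V/def2-TZVP and 19.0 kcal/mol at ωB97X-D/def2-TZVP.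

Now the reaction energies. The geometry's own level yields a -30.2 kcal/mol reaction energy in electronic energy between the separate, relaxed molecules of the two sides at B3LYP-D3(BJ)/def2-SVP in the gas phase. Next stands a -31.3 kcal/mol reaction energy in electronic energy between the separate, relaxed molecules of the two sides at M06-2X/def2-TZVP//B3LYP-D3(BJ)/def2-SVP in the gas phase. Then there is a -35.4 kcal/mol reaction energy in electronic energy between the separate, relaxed molecules of the two sides at ωB97M-V/def2-TZVP//B3LYP-D3(BJ)/def2-SVP in the gas phase. The fourth value is a -31.8 kcal/mol reaction energy in electronic energy between the separate, relaxed molecules of the two sides at ωB97X-D/def2-TZVP//B3LYP-D3(BJ)/def2-SVP in the gas phase.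

The shifts of the barrier remain, in the same order of levels. In electronic energy in the gas phase, the change from B3LYP-D3(BJ)/def2-SVP to M06-2X/def2-TZVP//B3LYP-D3(BJ)/def2-SVP raises the barrier, counted from the separated molecules, by 6.5 kcal/mol. In electronic energy in the gas phase, the change from B3LYP-D3(BJ)/def2-SVP to ωB97M-V/def2-TZVP//B3LYP-D3(BJ)/def2-SVP raises the barrier, counted from the separated molecules, by 5.1 kcal/mol. In electronic energy in the gas phase, the change from B3LYP-D3(BJ)/def2-SVP to ωB97X-D/def2-TZVP//B3LYP-D3(BJ)/def2-SVP raises the barrier, counted from the separated molecules, by 7.9 kcal/mol.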